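The bonds to be made and broken are read off the labelled atoms of `N#C[C@@H:7]1[C:3](=O)[CH:8]=[C:6]1c1ncco1>>N#C/[CH:7]=[C:6](\c1ncco1)[CH:8]=[C:3]=O`: C3-C7 breaks, and no two atoms that stand apart in the reactant become bonded. As drawn, from left to right, this step is an electrocyclic ring opening of a cyclobutenone to a vinylketene. The reactant is a four-membered carbocycle that carries a ketone and one ring double bond. Its ring runs through C3, C8, C6 and C7 and closes back on C3. C3 bears the carbonyl oxygen, and C8 carries one hydrogen. C7 is a stereocentre with one hydrogen and a cyano group. C6 bears an oxazole ring, joined through the carbon that lies between the nitrogen and oxygen of that ring. The product is open-chain: its carbon chain runs through C7, C6, C8 and C3 and ends in the oxygen on C3, with two cumulated double bonds at C3 forming the ketene unit. C6-C7 rises to a double bond. C8-C6 drops to a single bond. C3-C8 rises to a double bond. The stereocentre at C7 is gone on the product side. As drawn, the cyano group on C7 stands cis to the oxazole ring across C6-C7 and trans to the ketene arm on C6. All energies are electronic energies in the gas phase; one set of geometries, optimised at B3LYP-D3(BJ)/def2-SVP, serves both levels; each reaction energy is taken between the minima at the two ends of the path. At B3LYP-D3(BJ)/def2-SVP this step's reaction energy is -8.4 kcal/mol; at B3LYP-D3(BJ)/def2-TZVP it is -9.7 kcal/mol: the reaction energy shifts by -1.3 kcal/mol. In this class, with 127 steps counted, the shift has a median of -1.7 kcal/mol, eight of ten from -2.2 kcal/mol to -1.0 kcal/mol; among those counted, this step lies inside that span. For a further step of this class, take 1.7 kcal/mol off its reaction energy at B3LYP-D3(BJ)/def2-SVP to estimate the one at B3LYP-D3(BJ)/def2-TZVP, usually to within 0.7 kcal/mol, as far as that span reaches from the median; such a margin covers the move from one level to the other and says nothing of the error left at the second. Applied to this step, the rule turns -8.4 kcal/mol into -10.1 kcal/mol (less 1.7 kcal/mol); the calculation at B3LYP-D3(BJ)/def2-TZVP has -9.7 kcal/mol, 0.4 kcal/mol away, inside the margin.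

How often such an estimate holds was counted on some computed cases of the class; for further cases it may hold less often.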